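`CCC[CH2:9][OH:5].CCC[N:8]=[CH2:7]`

What changes in the hydrogen transfer from butanol to an imine when the propyl group on N8 gives way to a 3,5-difluorophenyl group?

Start with the drawing: `CCC[CH2:9][OH:5].CCC[N:8]=[CH2:7]>>CCC[CH:9]=[O:5].CCC[NH:8][CH3:7]`. The alcohol `CCC[CH2:9][OH:5]` carries H5 on O5 and H9 on C9. The imine `[CH2:7]=[N:8]CCC` has its double bond between C7 and N8. The propyl group sits directly on N8, the atom that takes up the new bond to H5, and one bond away from C7. The other imine, `[CH2:7]=[N:8]c1cc(F)cc(F)c1`, has the 3,5-difluorophenyl group on that same atom. Everything else is identical. H9-C7 and H5-N8 form, H9-C9 and O5-H5 break, C9-O5 rises to a double bond and C7-N8 drops to a single bond.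

The forecaster reasoned that the transfer of H9 to C7 would be the decisive part. It expected the 3,5-difluorophenyl group to make C7 more electron-poor and to spread the charge on N8 over the ring. The propyl group should leave that charge localised on N8. The forecaster judged the weaker basicity of the aryl nitrogen to be a smaller effect. The forecaster concluded that the 3,5-difluorophenyl member would have the lower barrier, and it guessed a size for the gap.

The setting, unless another is named: electronic energy, ωB97M-V/def2-TZVP//B3LYP-D3(BJ)/def2-SVP, the gas phase, with a barrier measured from the separated molecules. On the direction of the effect, the blind forecast that the 3,5-difluorophenyl member would have the lower barrier holds: the barrier in electronic energy above the separated molecules at ωB97M-V/def2-TZVP//B3LYP-D3(BJ)/def2-SVP in the gas phase for the propyl member, 29.3 kcal/mol, is higher than that for the 3,5-difluorophenyl member, 25.2 kcal/mol. The blind forecast of 3.0 kcal/mol for the gap by which the 3,5-difluorophenyl member would lie below the other, both barriers taken in electronic energy above the separated molecules at ωB97M-V/def2-TZVP//B3LYP-D3(BJ)/def2-SVP in the gas phase, came out 1.1 kcal/mol too small, which counts as a hit. Read from one member to the other, the barrier in electronic energy above the separated molecules at ωB97M-V/def2-TZVP//B3LYP-D3(BJ)/def2-SVP in the gas phase of the propyl member lies 4.1 kcal/mol above that of the 3,5-difluorophenyl member.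

Now the two transition states. Bond orders are Wiberg bond orders in the IAO basis, at B3LYP-D3(BJ)/def2-SVP. The transition state is central in both members. The atom carrying the changed group is N8, and the bond to ask about next is H5-N8. H5-N8 at the transition state of the propyl member, 1.15 Å, is shorter than that bond at the transition state of the 3,5-difluorophenyl member, 1.21 Å. On the other side of H5, O5-H5 at the transition state of the propyl member, 1.36 Å, is longer than that bond at the transition state of the 3,5-difluorophenyl member, 1.26 Å. At the transition state of the propyl member, O5-H5 and H5-N8 are about equally far along, and O5-H5 and H5-N8 are about equally far along at the transition state of the 3,5-difluorophenyl member.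

H9 comes next, on its way from C9 to C7. H9-C7 at the transition state of the 3,5-difluorophenyl member, 1.48 Å, is shorter than that bond at the transition state of the propyl member, 1.54 Å. At the transition state of the propyl member, H9-C9 and H9-C7 are about equally far along, and H9-C9 and H9-C7 are about equally far along at the transition state of the 3,5-difluorophenyl member. Across the two hydrogens, H5-N8 is further along than H9-C7 at the transition state of the propyl member. For the remaining measures, the two members are about the same in the H9-C9 distance and the mean share of their change in bond order that the four forming and breaking bonds have made, all at the transition state.

How evenly do the four bonds move? The synchronicity at the transition state of the 3,5-difluorophenyl member, 0.90, is larger than that at the transition state of the propyl member, 0.82. At the end of the step, the reaction energy in electronic energy between the separate, relaxed molecules of the two sides at ωB97M-V/def2-TZVP//B3LYP-D3(BJ)/def2-SVP in the gas phase for the propyl member, -8.4 kcal/mol, is higher than that for the 3,5-difluorophenyl member, -14.0 kcal/mol.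

Does the H9-C7 distance at the transition state go along with the barrier here?

In this pair the lower barrier in electronic energy above the separated molecules at ωB97M-V/def2-TZVP//B3LYP-D3(BJ)/def2-SVP in the gas phase goes with the shorter H9-C7 distance at the transition state.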